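Student: How high is the barrier when `C[C:1](=[O:2])O` and `C=[C:3](C)[CH2:5][OH:7]` exchange atoms to give `C=O` and `C=C(C)C(C)(O)O`, and what does the saddle point look like?

Tutor: Let me begin with what a forecaster thought who saw only the drawn structures. The forecaster pictured a transfer around a ring of reacting atoms in which C3 would give up one carbon partner and take on another. It reasoned that C3 is a vinylic carbon whose double bond would stay in place. The forecaster argued that the carbon handed over would therefore be poorly stabilised. It thought the carbonyl group of the acid would be a reluctant partner as well, since the stabilisation it draws from its own hydroxyl group would be lost in the product. From these two arguments the forecaster expected a very high barrier. For the geometry, the forecaster reasoned that C3 would have to keep hold of both carbon partners on one side. It expected the breaking C5-C3 bond to be strongly stretched, and it expected the forming C3-C1 bond to be rather long but already substantial. Because cleavage should be so advanced and the products should lie above the reactants, the forecaster concluded that the transition state would be late.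

Before any numbers, read the labelled reaction yourself: `C[C:1](O)=[O:2].C=[C:3](C)[CH2:5][OH:7]>>[O:7]=[CH2:5].C=[C:3](C)[C:1](C)(O)[OH:2]`. In the reactants H7 sits on O7, and C5 joins O7 to C3. In the products the former H7 sits on O2, and C3 is bonded to C1. Two bonds form, C3-C1 and H7-O2. Two bonds break, C5-C3 and O7-H7. The reacting atoms C1, O2, H7, O7, C5 and C3 make up a ring of six atoms at the transition state.

The saddle point and the energies are the RGD1 data set's: electronic energies at B3LYP-D3/TZVP in the gas phase, each side as the set optimised it, each molecule on its own. The set assigned the saddle point to this reaction with a trained classifier and reports no path followed from it at a DFT level. Bond orders (Wiberg, IAO basis) and IAO charges are ours, at B3LYP-D3(BJ)/def2-SVP on the set's geometries.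

Take the two carbon-carbon bonds at C3 as the opening question on geometry. The optimised saddle point has C3-C1 measuring 1.97 Å at the transition state. On this forming bond, the forecast of 1.95 Å for C3-C1 is 0.02 Å shorter than the calculated value and counts as a hit. Its counterpart on the other side of C3 appears as C5-C3 measuring 1.92 Å. The forecast of 2.10 Å for C5-C3 is 0.18 Å longer than the calculated value. The hydrogen between the two oxygen atoms is described by H7-O2 measuring 1.09 Å and O7-H7 measuring 1.32 Å.

Bond orders tell how much of each bond is present in that one picture. For the forming pair, the bond order of C3-C1 at the transition state, 0.50, and that of H7-O2, 0.55, are about the same. For the breaking pair, the bond order of O7-H7 at the transition state, 0.31, is smaller than that of C5-C3, 0.53. The two carbon-oxygen bonds of the ring show a C5-O7 bond order of 1.38 at the transition state and a C1-O2 bond order of 1.24.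

Now the energies, which answer your question on height. The calculation gives a 16.0 kcal/mol reaction energy. For the way back it finds a reverse barrier above the separate products that comes to 42.6 kcal/mol. In the forward direction there is a barrier above the separate reactants that comes to 58.5 kcal/mol. Concerning that height, the blind forecast of 80.0 kcal/mol for the barrier lies 21.5 kcal/mol over the calculated value.

What remains is where the saddle point stands between the two sides. As shares of each bond's change, C3-C1 stands at 52% of its change in bond order at the transition state, and C5-C3 stands at 46% of its change in bond order. For the two bonds to hydrogen, H7-O2 stands at 64% of its change in bond order, and O7-H7 stands at 64% of its change in bond order. Across the set, the four forming and breaking bonds have made 57% of their change in bond order on average. As for the position, the blind forecast that the transition state would be late does not hold: this is a central transition state. A second calculation, at the more reliable ωB97M-V/def2-TZVP//B3LYP-D3(BJ)/def2-SVP and with each molecule at its lowest located minimum, gives this step a forward barrier of 70.7 kcal/mol and a reaction energy of +22.0 kcal/mol.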